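How does this molecule come apart, bond by bond, and how high is the barrier?

Start with what the drawing shows: `CCC[C@:4]12[CH:5]=[CH:2][C@H:1]([CH2:7][CH2:9]1)[C:8](C#N)=[C:3]2C#N>>CCC[c:4]1[cH:5][cH:2][cH:1][c:8](C#N)[c:3]1C#N.[CH2:7]=[CH2:9]`. A propyl chain sits on C4, and a hydrogen sits on C1; these two carbons are the bridgeheads. A cyano group sits on C3, the neighbour of C4, and another sits on C8, the neighbour of C1.

The step drawn here, read from left to right, is a retro-Diels-Alder loss of an alkene from a bicyclooctadiene to an arene.

Let us take the reactant slowly. Three bridges of two atoms each link the bridgeheads C1 and C4. One bridge is C5 and C2, joined by a double bond and each bearing a hydrogen, with C5 bonded to C4 and C2 bonded to C1. A further bridge is C3 and C8, also joined by a double bond, and this is the bridge with the two cyano groups. The remaining bridge is saturated: two methylene carbons, C9 and C7, with C9 bonded to C4 and C7 bonded to C1. Any two bridges make a six-membered ring with the bridgeheads.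

Now the changes. Two bonds break, C4-C9 and C1-C7, and both tie the saturated bridge to the bridgeheads, so that bridge leaves as one molecule. C7-C9 rises to a double bond, and the departing molecule is ethene. In the same step, C4-C5, C4-C3, C2-C1 and C1-C8, all drawn single in the reactant, gain double-bond character. C5-C2 and C8-C3, drawn double in the reactant, give up double-bond character. No hydrogen changes its carbon, and the propyl chain and the cyano groups hold the same atoms throughout.

What is new in the other product is a benzene ring of C1, C2, C5, C4, C3 and C8, with the propyl chain on C4, cyano groups on C3 and C8, and a hydrogen on each of C1, C2 and C5.

In this class one molecule passes through the saddle point; level, geometries and harmonic frequencies: B3LYP-D3(BJ)/def2-SVP; an ideal gas, 298.15 K, 1 atm; barriers count from the reactant at its lowest located minimum. A Gibbs free energy of activation adds to the electronic barrier the changes in zero-point energy, thermal enthalpy and, times minus the temperature, entropy. In electronic energy 28.1 kcal/mol, in free energy 25.2 kcal/mol: this reaction's correction comes to -2.9 kcal/mol. The entropy term alone comes to -0.6 kcal/mol: a single molecule keeps its translation and nearly all its rotation on the way to the saddle point. Over 113 counted reactions of the class: a median of -3.0 kcal/mol, -3.4 kcal/mol to -2.7 kcal/mol for four in five; here it lies inside that range. What to try on a further reaction of the class: take off 3.0 kcal/mol, allow a margin of 0.4 kcal/mol; at least four cases in five stayed inside that. 28.1 kcal/mol less 3.0 kcal/mol leaves 25.1 kcal/mol; computed: 25.2 kcal/mol; the gap, 0.1 kcal/mol, lies inside the margin.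

How often such an estimate holds was counted on some computed cases of the class; for further cases it may hold less often.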